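Take `C/[CH:5]=[CH:8]\[CH:1]=[C:2](N)N>>C[CH:5]1[C:2](N)(N)[CH:1]=[CH:8]1`: what sits at the reacting atoms? At one end of the open chain, C2 carries two amino groups and no hydrogen; at the other end, C5 carries a methyl group and one hydrogen. In this step, as in every member of its class, a carbon-carbon bond forms, a carbon-carbon single bond becomes a double bond and two carbon-carbon double bonds become single bonds; the members are steps that start from one molecule, all from a public data set and recomputed here. The sorting looks at the changing bonds and at which of them share an atom, at nothing beyond in the molecule; the members hold up to 10 non-hydrogen atoms.

Now read the reactant `C/[CH:5]=[CH:8]\[CH:1]=[C:2](N)N` with me. You have a chain of four carbons, C5, C8, C1 and C2, with a double bond between C5 and C8, a single bond between C8 and C1, and a double bond between C1 and C2. C1 and C8 each carry one hydrogen. As drawn, the methyl group and C1 stand on the same side of the C8-C5 double bond. Which atoms meet? The two chain ends do: the new bond C2-C5 forms. And the three bonds between them? C2-C1 drops to a single bond, C1-C8 rises to a double bond, and C8-C5 drops to a single bond. At the saddle point, you find the reacting atoms in a ring of four atoms. What is new in `C[CH:5]1[CH:8]=[CH:1][C:2]1(N)N`? You get a four-membered carbon ring, with C2 now bearing its two amino groups as a ring atom, and C5 bearing its methyl group and hydrogen as another.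

The geometries come from B3LYP-D3(BJ)/def2-SVP; the barriers, electronic energies in the gas phase, count from the minimum at the reactant end of the path. From B3LYP-D3(BJ)/def2-SVP to ωB97M-V/def2-TZVP this step's barrier goes from 49.8 kcal/mol to 50.9 kcal/mol: by +1.1 kcal/mol. The 388 steps of its class computed alike show +1.2 kcal/mol in the median for that change, eight of ten between -0.1 kcal/mol and +2.5 kcal/mol: this step lies inside that span. The class moves by +1.2 kcal/mol in the median, by less than its allowance; on a single step the median may help or not; the barrier at ωB97M-V/def2-TZVP of a next step computed alike is estimated by its barrier at B3LYP-D3(BJ)/def2-SVP with the class's median added, give or take 1.3 kcal/mol: in the class itself that held for eight of ten or more of the steps. With nothing added this step's barriers at B3LYP-D3(BJ)/def2-SVP and at ωB97M-V/def2-TZVP lie 1.1 kcal/mol apart; once the median is added the distance is 0.1 kcal/mol (the sum: 51.0 kcal/mol): within the allowance. This step is itself among the 388 steps counted.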